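What has to break in `O=[N+]([O-])[C:8]1=[C:9](Cl)[CH2:1][N:4]=[N:5][CH2:6]1>>O=[N+]([O-])[C:8]([C:9](Cl)=[CH2:1])=[CH2:6].[N:4]#[N:5]`, and what is new on the product side?

The bonds to break are C1-N4 and C6-N5, and each joins a ring carbon to a ring nitrogen. The step drawn here, read from left to right, is a retro-Diels-Alder loss of dinitrogen from a 3,6-dihydropyridazine to a diene. The reactant is a six-membered ring of four carbons and two nitrogens, holding two double bonds. One of them joins C8 to C9, the other N4 to N5. C8 carries a nitro group, C9 a chlorine atom. C1 links C9 to N4, C6 links C8 to N5, and each of these two carbons is a methylene carbon with two hydrogens. N4 and N5 carry no substituent.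

The product side holds two separate molecules. One is dinitrogen, made of N4 and N5 alone, and there N5-N4 rises to a triple bond. The other is the diene, an open chain of four carbons in the order C1, C9, C8, C6. In it C1-C9 rises to a double bond, C8-C6 rises to a double bond, and C9-C8 drops to a single bond.

Reaction energies are differences between the separate, relaxed molecules of the two sides; both levels are run on one set of geometries, from B3LYP-D3(BJ)/def2-SVP; the comparison is of electronic energies in the gas phase. From B3LYP/def2-SVP to B3LYP-D3(BJ)/def2-SVP this step's reaction energy goes from -35.3 kcal/mol to -31.5 kcal/mol; that is a shift of +3.8 kcal/mol. In this class, with 345 steps counted, the same change of level shifts the reaction energy by +3.9 kcal/mol in the median, by +3.3 kcal/mol to +5.6 kcal/mol in eight of ten; among those counted, this step lies inside that span. On a further step of the class, add 3.9 kcal/mol to the value at B3LYP/def2-SVP, and the result estimates that step's reaction energy at B3LYP-D3(BJ)/def2-SVP, give or take 1.7 kcal/mol (how far that span reaches from its median); the margin is on the shift between the two levels alone, not on how accurate either level is. For this step the rule yields -35.3 kcal/mol plus 3.9 kcal/mol, that is -31.4 kcal/mol, against -31.5 kcal/mol at B3LYP-D3(BJ)/def2-SVP; the difference, 0.1 kcal/mol, is inside the margin. This step's reaction energy is better taken from ωB97M-V/def2-TZVP, which on the same geometries gives -37.1 kcal/mol.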